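`CCC(=O)[C@H:6]1[CH2:9][C:7](C(F)(F)F)=[N:3]1>>CCC(=O)/[CH:6]=[N:3]/[C:7](C(F)(F)F)=[CH2:9]`

`CC(C)(C)[C@H:6]1[CH2:9][C:7](C(F)(F)F)=[N:3]1>>CC(C)(C)/[CH:6]=[N:3]/[C:7](C(F)(F)F)=[CH2:9]`

Read from left to right, both reactions drawn here are of one class: each is a four-electron ring opening of a 1-azetine.

Only the group on C6 differs: the propanoyl member has a propanoyl group there, the tert-butyl member a tert-butyl group. In the propanoyl member, C6 is bonded to a ketone carbonyl carbon that carries an ethyl group; in the tert-butyl member, C6 is bonded to a quaternary carbon that carries three methyl groups. Each reactant is a four-membered ring of three carbons and one nitrogen. Going round the ring, C6 bears the varied group and one hydrogen and is a stereocentre, C9 is a methylene carbon, C7 bears a trifluoromethyl group, and N3 is joined to C7 by the ring's double bond and to C6 by a single bond. In both reactions, C9-C6 breaks, C9-C7 rises to a double bond, N3-C6 rises to a double bond, and C7-N3 drops to a single bond. The varied group sits directly on C6, an atom of the breaking bond. Each product is an open chain: a terminal methylene carbon C9, double-bonded to C7, which keeps its trifluoromethyl group and is singly bonded to N3, and N3 double-bonded to C6, which keeps its hydrogen and the varied group.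

One set of geometries, from B3LYP-D3(BJ)/def2-SVP, serves both levels; which barrier is the lower is said only for gaps over 1.0 kcal/mol; the kind of energy and the medium stay the same throughout: electronic energy, in the gas phase; both members' barriers are counted from the reactant at its lowest located minimum.

For the propanoyl member the barrier at B3LYP/def2-SVP is 31.8 kcal/mol, for the tert-butyl member it is 30.5 kcal/mol, a gap of 1.3 kcal/mol with the tert-butyl member as the lower.

At B3LYP-D3(BJ)/def2-SVP, the propanoyl member has a barrier of 31.7 kcal/mol and the tert-butyl member one of 31.0 kcal/mol: 0.7 kcal/mol apart, and so too close to call.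

Between B3LYP/def2-SVP and B3LYP-D3(BJ)/def2-SVP the two barriers move by -0.1 kcal/mol (the propanoyl member) and +0.5 kcal/mol (the tert-butyl member): the gap (the tert-butyl member's barrier less the propanoyl member's) goes from -1.3 kcal/mol to -0.7 kcal/mol and so moves by 0.6 kcal/mol.

For the 399 pairs counted in this class, which 336 reactions make up, barriers move by 0.3 kcal/mol in the median, gaps by 0.2 kcal/mol, each taken without its sign; in eight of ten pairs the gap moves by 0.8 kcal/mol at most; among the 266 pairs with a called gap at B3LYP/def2-SVP the order is the same at B3LYP-D3(BJ)/def2-SVP for 254, the other way round for none and too close to call for 12; this pair is among those counted.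

Should a further pair of this class come up, the gap at B3LYP-D3(BJ)/def2-SVP is estimated as the gap at B3LYP/def2-SVP, plus or minus 0.8 kcal/mol in eight cases of ten; a single barrier moves further, though by less than twice as much: 0.3 kcal/mol in the median against 0.2 kcal/mol; these numbers leave aside how near either level comes to the truth.

Here the gap moves by 0.6 kcal/mol and so lies within the 0.8 kcal/mol that eight of ten keep; the order of the two is called at B3LYP/def2-SVP and too close to call at B3LYP-D3(BJ)/def2-SVP.

How often such an estimate holds was counted on some computed cases of the class; for further cases it may hold less often.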